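Student: How do I work out what this fragmentation costs, when all I have is the two drawings?

Tutor: Let me set it as a proper problem. The reaction is `C[CH2:4][C@H:1](O)[C:2](N)=O>>C/[CH:4]=[CH:1]\O.N[CH:2]=O`. The saddle point and the energies, at B3LYP-D3/TZVP, come from the RGD1 data set, which assigned the saddle point to this reaction with a trained classifier and reports no path followed from it at a DFT level; ours, on the data set's geometries, are the bond orders and charges, at B3LYP-D3(BJ)/def2-SVP. In the convention wanted, what follows is electronic energy at B3LYP-D3/TZVP in the gas phase wherever nothing else is named, with each barrier counted from the reactant as the data set optimised it on its own. What are the barrier and the reaction energy?

Read the reactant. C1 is the carbinol carbon: it bears the hydroxyl group, the amide carbon C2 and the methylene carbon C4. C4 bears a methyl group and H4. Now read the products. One is an enol in which C1 and C4 share a double bond, with the hydroxyl group on C1. The other is formamide, in which C2 carries the former H4.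

Setting the two drawings side by side gives the list of changes. C1-C2 breaks. C4-H4 breaks. C2-H4 forms. C1-C4 rises to a double bond. The reacting atoms C1, C2, H4 and C4 make a ring of four atoms at the saddle point, so one hydrogen sits between two carbons while the amide carbon parts from its neighbour.

What does that ring look like? The calculation places C2-H4 at 1.23 Å and C4-H4 at 1.67 Å and C1-C2 at 1.72 Å at the transition state.

How far has each bond changed in that one picture? A word on terms: by bond order is meant the Wiberg bond order in the IAO basis, by charge the IAO charge, at B3LYP-D3(BJ)/def2-SVP on the data set's geometries. For the two bonds to hydrogen the calculation gives that C4-H4 has made 77% of its change in bond order at the transition state, and that C2-H4 has made 70% of its change in bond order. For the carbon-carbon bond it gives that C1-C2 has made 29% of its change in bond order. Compared with the hydrogen's old bond, C4-H4 is further along than C1-C2 at the transition state, and compared with its new one, at the transition state, C1-C2 is less advanced than C2-H4. The bond that becomes the double bond of the enol shows a bond order of 1.13 for C1-C4 at the transition state.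

How evenly are the changes shared out, and where does the saddle point stand between the two sides? The calculation gives a synchronicity of 0.74 at the transition state, and the transition state is central.

Does the hydrogen in the ring carry charge, and does the amide carbon? The calculation finds H4 with a charge of 0.07 e at the transition state and C2 with a charge of 0.31 e.

Now the energies. How high is the saddle point? The calculation gives a 96.3 kcal/mol barrier in electronic energy at B3LYP-D3/TZVP in the gas phase (above the reactant as the data set optimised it on its own). Where do the enol and formamide stand? It gives a reaction energy of 25.8 kcal/mol in electronic energy at B3LYP-D3/TZVP in the gas phase (between the molecules of the two sides, each as the data set optimised it on its own). And for the back reaction, in which formamide adds to the enol's double bond? There the calculation gives a reverse barrier in electronic energy at B3LYP-D3/TZVP in the gas phase (above the separate products, each as the data set optimised it on its own) that comes to 70.5 kcal/mol.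

The answer: a barrier of 96.3 kcal/mol in electronic energy at B3LYP-D3/TZVP in the gas phase (above the reactant as the data set optimised it on its own); a reaction energy of 25.8 kcal/mol in electronic energy at B3LYP-D3/TZVP in the gas phase (between the molecules of the two sides, each as the data set optimised it on its own).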